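Which bonds have to be made and broken in `CC(=O)[C:2]#[N+:9][S-:6].CC(C)(C)[C:7]#[CH:5]>>CC(=O)[c:2]1[n:9][s:6][cH:5][c:7]1C(C)(C)C`, and how do I correct its reaction energy?

Two bonds have to be made, C2-C7 and S6-C5, and no pair of bonded atoms comes apart outright. The partner that brings C2 and S6 is `CC(=O)[C:2]#[N+:9][S-:6]`: a chain of C2, N9 and S6 with a triple bond C2-N9, a formal positive charge on N9 and a formal negative charge on S6. The partner that brings C7 and C5 is `[CH:5]#[C:7]C(C)(C)C`, a terminal alkyne with the triple bond C7-C5. The product is the isothiazole `CC(=O)c1nscc1C(C)(C)C`.

The step drawn here, read from left to right, is a 1,3-dipolar cycloaddition of a nitrile sulfide to an alkyne.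

An isothiazole is a five-membered ring of one sulfur, one nitrogen and three carbons. As drawn, C2 carries the acetyl group, C7 carries the tert-butyl group, and C5 is the terminal carbon with its hydrogen. The drawing joins the acetyl-bearing C2 to the tert-butyl-bearing C7, and S6 to the hydrogen-bearing C5. The acetyl and tert-butyl groups therefore stand on neighbouring ring carbons of the product. In the ring, C2-N9 and C7-C5 each drop to a double bond. The formal charges on N9 and S6 are gone on the product side, where every atom is neutral as drawn.

The level is B3LYP-D3(BJ)/def2-SVP in the gas phase, for geometries and harmonic frequencies too; the two reaction energies told here are taken between the separate, relaxed molecules of the two sides, as the product side's energy less the reactant side's; in this class two molecules become one. This step has an electronic reaction energy of -83.1 kcal/mol; with zero-point energy it stands at -78.3 kcal/mol: a correction of +4.8 kcal/mol. The correction is a change in zero-point energy, the energy that every vibration keeps even at absolute zero: where two molecules join, part of their translation and rotation turns into new vibrations, which add to the product side's zero-point energy. Over 22,029 computed steps of every class in which two molecules become one (up to 28 non-hydrogen atoms), the correction has a median of +4.5 kcal/mol, and four in five lie between +3.4 kcal/mol and +5.6 kcal/mol; without a class to go by, the estimate is the electronic reaction energy plus 4.5 kcal/mol, give or take 1.1 kcal/mol. That count is mostly of cycloadditions, though, and a whole class of any kind can lie outside its margin. Among 396 counted steps of this class the median correction is +4.1 kcal/mol; +3.6 kcal/mol to +4.8 kcal/mol holds four in five; the step told here stands at the upper end of that range. For a further step of the class: add 4.1 kcal/mol to its electronic reaction energy to obtain the one with zero-point energy; margin 0.7 kcal/mol, as far as that range reaches from the median; the two margins come from how far the corrections scatter; the error of the level itself is in neither. For this step the count of molecules alone leads to -78.6 kcal/mol, the calculation to -78.3 kcal/mol: a gap of 0.3 kcal/mol, inside the count's margin of 1.1 kcal/mol. With the class known, -83.1 kcal/mol plus 4.1 kcal/mol comes to -79.0 kcal/mol, which leaves 0.7 kcal/mol to the computed -78.3 kcal/mol, inside the class's margin of 0.7 kcal/mol; on this step the rule by the count of molecules is the closer of the two.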